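What sits on the metal in this step? Look at the drawing: `[Rh+2:7]<-1<-2<-3<-4([O:4]C(C)=[O:6])(<-[n:2]5c(cccc5[NH:5]Cc5cc([nH]n5)-c5ccccc5)-c5c(C)ccc[cH:3]5)<-[c]5(C)[c]1([c]2([c]3([c-]45C)C)C)C>>[Rh+2:7]<-1<-2<-3<-4<-5([c:3]6cccc(c6-c6[n:2]5c([NH:5]Cc5n[nH]c(-c7ccccc7)c5)ccc6)C)(<-[c-]5([c]4([c]3([c]1(C)[c]25C)C)C)C)<-[O:4]=C([OH:6])C`. In the starting complex Rh7 bears pentamethylcyclopentadienyl and acetate. The pyridine nitrogen N2 sits on Rh7 as well. An arrow in the drawing marks a ligand atom that lends electrons to the metal, and arrows from neighbouring carbons stand together for one side-on hold. The aryl ring carrying C3 hangs on the pyridine carbon beside N2, and a methyl sits on that aryl ring on the far side of the link. The amino nitrogen carrying H5 sits on the other carbon beside N2, and a methylene leads from it to a pyrazole bearing a phenyl group. The change drawn is a metalation of an aromatic carbon by rhodium, with the proton passed to a bound carboxylate. As drawn, Rh7-C3 and H3-O6 form, and C3-H3 breaks. The new bond completes a five-membered ring of Rh7, N2, two linking carbons and C3, and the resulting acetic acid stays on Rh7 through O4. Both energies and geometries rest on a neural network potential named OrbMol v2. At the start C3 touches Rh7, a contact that is not drawn. This is a single step of the cycle, from a complex treated as already formed. The start is the form with one arm of the carboxylate free, and the cost of getting there from the chelate is not counted. The complex bears a single positive charge in all, and the counterion was left out.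

The forecaster, given the kind of step, the drawing and a short note on the start but no number, took Rh7 for an electrophilic centre well buffered by its electron-rich ring. It reasoned that O6, left free, could reach H3 through a six-membered arrangement, and that the early contact at C3 meant the cost of rotating the aryl ring and displacing the acetate's second oxygen was largely paid, which favoured a modest barrier. Against this, it suspected that the amino hydrogen H5 held the acetate at the start and dulled O6 as a base, while the ring methyls resisted closing of the chelate, and it placed the barrier somewhat above the easiest cases. For the end it weighed the new Rh7-C3 and O6-H3 bonds against the lost attraction between metal and acetate and the aryl methyl pressed against the pyridine, and it judged the step slightly uphill. It pictured a saddle point late in metal-carbon bonding, with the proton in mid-transfer.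

Now the calculation. OrbMol v2 aims to copy ωB97M-V/def2-TZVPD; a small network trained at that level on similar steps corrected its electronic energies. Zero-point energy is missing from the electronic energies, while a hydrogen moves in this step. Numbers mean gas-phase electronic energy, counted from the starting minimum. The calculation yields a barrier of 8.6 kcal/mol. One starting conformer underlies the barrier. The guess for the barrier, 12.0 kcal/mol, turned out 3.4 kcal/mol too high. The step ends 2.8 kcal/mol below its start, which leaves an activation barrier of 11.4 kcal/mol for the way back. For the end minus the start the guess was 3.0 kcal/mol, 5.8 kcal/mol too high.

Follow the metal and carbon first. At the start Rh7-C3 is 2.56 Å, at the transition state 2.20 Å, at the end 2.03 Å. On Rh7-C3 in the transition structure the forecaster offered 2.19 Å, which is 0.01 Å too short. Then follow the travelling hydrogen. C3-H3 is 1.09 Å at the start and 1.36 Å at the transition state. On C3-H3 at the transition state the forecaster offered 1.35 Å, which is 0.01 Å too short. H3-O6 goes from 1.29 Å in the transition state to 0.99 Å at the end. The angle C3-H3-O6 measures 167° at the saddle point. Last come the atoms around the metal. At the transition state Rh7-O4 comes to 2.12 Å; it is 2.07 Å at the start and 2.19 Å at the end. The angle O4-Rh7-C3 measures 101° in the transition state. The angle N2-Rh7-C3 is 76° at the saddle and 78° at the end. At the start the distance H5···O4 is 2.1 Å, at the transition state 2.1 Å, at the end 2.3 Å.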